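Start with the drawing, and with what hangs on the reacting atoms. `FC(F)(F)[C:2]#[N+:4][S-:5]` is a chain of three atoms, C2, N4 and S5. A trifluoromethyl group sits on C2, a triple bond joins C2 to N4, N4 carries a formal plus charge and S5 a formal minus charge. S5 has no other group on it. `C/[CH:7]=[N:3]/c1ccc(Cl)cc1` is an imine: C7 carries a methyl group and one hydrogen, N3 carries a para-chlorophenyl ring, and a double bond joins C7 to N3.

The chain has two ends, C2 and S5, and the imine has two ends, C7 and N3. These four atoms can pair up in two ways, so the road forks here.

One pairing puts the carbon with the trifluoromethyl group on the aryl nitrogen: `FC(F)(F)[C:2]#[N+:4][S-:5].C/[CH:7]=[N:3]/c1ccc(Cl)cc1>>C[C@H:7]1[S:5][N:4]=[C:2](C(F)(F)F)[N:3]1c1ccc(Cl)cc1`. On this carbon to dipole sulfur path C2-N3 forms and S5-C7 forms, and the carbon with the methyl group ends up on sulfur in `C[C@H]1SN=C(C(F)(F)F)N1c1ccc(Cl)cc1`.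

The carbon to dipole carbon path: this way round is one of two ways in which these two partners could add; calculation alone does not settle which way such partners take in an experiment.

Here C2-C7 forms and S5-N3 forms. The aryl nitrogen ends up on sulfur in `C[C@H:7]1[C:2](C(F)(F)F)=[N:4][S:5][N:3]1c1ccc(Cl)cc1`. Each product holds a five-membered ring. On both paths the bond between C7 and N3 drops to a single bond, and the bond between C2 and N4 drops to a double bond.

The open questions are plain. At each transition state, how far apart are the atoms of the new bonds, and which new bond has come further? How high is each barrier? And in what do the two transition states differ?

Take the carbon to dipole sulfur path. By bond order is meant the Wiberg bond order in the IAO basis, at B3LYP-D3(BJ)/def2-SVP. The optimised structure has lengths of 1.98 Å for C2-N3 and 3.17 Å for S5-C7 at the transition state of the carbon to dipole sulfur path. Which of the two new bonds has come further here? At the transition state of the carbon to dipole sulfur path, S5-C7 is less advanced than C2-N3.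

Now the carbon to dipole carbon path, with the ends paired the other way. Its saddle point shows lengths of 2.09 Å for C2-C7 and 2.79 Å for S5-N3 at the transition state of the carbon to dipole carbon path. And which new bond has come further on this path? C2-C7 is further along than S5-N3 at the transition state of the carbon to dipole carbon path.

With both geometries in hand, the heights come next. The setting, unless another is named: electronic energy, ωB97M-V/def2-TZVP//B3LYP-D3(BJ)/def2-SVP, the gas phase; a barrier is measured from the separated molecules. Set side by side, going from the carbon to dipole sulfur path to the carbon to dipole carbon path raises the barrier in electronic energy above the separated molecules at ωB97M-V/def2-TZVP//B3LYP-D3(BJ)/def2-SVP in the gas phase by 12.9 kcal/mol, from -2.0 kcal/mol to 10.9 kcal/mol. The carbon to dipole sulfur path is favoured over the carbon to dipole carbon path, of the paths computed.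

And the two products? In the calculation, the reaction energy in electronic energy between the separate, relaxed molecules of the two sides at ωB97M-V/def2-TZVP//B3LYP-D3(BJ)/def2-SVP in the gas phase on the carbon to dipole sulfur path, -53.9 kcal/mol, is lower than that on the carbon to dipole carbon path, -45.0 kcal/mol.

Back to the two transition states. How much of the bond change has happened by that point on each path? The mean share of their change in bond order that the two forming bonds have made at the transition state of the carbon to dipole carbon path, 29%, is larger than that at the transition state of the carbon to dipole sulfur path, 20%. As for the position along the path, the transition state is early in both paths. How evenly is the work shared between the two new bonds at each saddle point? The synchronicity at the transition state of the carbon to dipole carbon path, 0.74, is larger than that at the transition state of the carbon to dipole sulfur path, 0.58.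

A second pair of barriers stands beside those: the barrier in electronic energy above the separated molecules at B3LYP-D3(BJ)/def2-SVP in the gas phase on the carbon to dipole carbon path, 3.4 kcal/mol, is higher than that on the carbon to dipole sulfur path, -6.4 kcal/mol.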